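Which bonds between the labelled atoms have to be made and broken in `C[C@H:8]1[O:1][CH:2]=[C:9]1Cl>>C/[CH:8]=[C:9](\Cl)[CH:2]=[O:1]`? As drawn, from left to right, this step is a four-electron ring opening of a 2H-oxete. No pair of atoms that stand apart in the reactant becomes bonded. The ring bond O1-C8 breaks. C2-C9 drops to a single bond, C9-C8 rises to a double bond, and O1-C2 rises to a double bond. The four-membered ring of the reactant holds O1, C2, C9 and C8. There, C8 is a stereocentre carrying a methyl group and a hydrogen, C9 carries the chlorine, and C2 carries a hydrogen. The product is an open-chain aldehyde, with O1 as its carbonyl oxygen on C2. As drawn, the methyl group on C8 and the chlorine on C9 stand on the same side of their double bond. A solvent model enters by single points alone, on the geometries optimised in the gas phase; the level is B3LYP-D3(BJ)/def2-SVP throughout, and the kind of energy is electronic; a barrier is counted from the reactant at its lowest located minimum. The barrier of this step is 23.3 kcal/mol in the gas phase, 22.0 kcal/mol in a conductor-like polarizable continuum model of acetonitrile; that makes a shift of -1.3 kcal/mol. With 318 steps of this class counted, the median of the shifts is -1.7 kcal/mol, and -2.4 kcal/mol to -0.8 kcal/mol is the span of eight in ten; this step belongs to those counted and lies within that span. As for a further step of this class, the barrier in the conductor-like model of acetonitrile is estimated as the one in the gas phase less 1.7 kcal/mol, plus or minus 0.9 kcal/mol, the span's greatest distance from the median; the margin is on the shift alone, not on how true the continuum model is; the margin of this class is larger than half of its median shift (0.9 kcal/mol against 1.7 kcal/mol): in eight of ten counted steps the barrier shifts the same way, by -2.4 kcal/mol at one end and -0.8 kcal/mol at the other. On the present step 23.3 kcal/mol less 1.7 kcal/mol comes out at 21.6 kcal/mol, while the conductor-like model of acetonitrile gives 22.0 kcal/mol, so that 0.4 kcal/mol lies between the two, inside the margin; with nothing taken off the gap would be 1.3 kcal/mol.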